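`C[Si](C)(C)[N:5]=[N+:6]=[N-:3].C[C:8]#[C:2]c1ncco1`

Swap the cyanomethyl group on N5 for trimethylsilyl: what happens to the barrier, and what differs at the transition state?

Start from the trimethylsilyl reaction as drawn: `C[Si](C)(C)[N:5]=[N+:6]=[N-:3].C[C:8]#[C:2]c1ncco1>>C[Si](C)(C)[n:5]1[n:6][n:3][c:2](-c2ncco2)[c:8]1C`. The other member carries `N#CC[N:5]=[N+:6]=[N-:3]` as its nitrogen partner, and the alkyne partner stays the same, with a methyl group on C8 and an oxazole ring on C2. Two bonds form, N5-C8 and N3-C2, and the new ring holds N5, N6, N3, C2 and C8. The varied group sits directly on N5, an atom that gains a bond. N3, the other nitrogen that gains one, lies two bonds away from N5, through N6. Nothing else differs between the two reactions.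

Open questions: does N5-C8 respond at the transition state, does N3-C2 respond as well, how evenly do the two bonds form, and which charges on the nitrogens differ?

For the notes: what follows is electronic energy at ωB97M-V/def2-TZVP on geometries from B3LYP-D3(BJ)/def2-SVP in the gas phase, with each barrier counted from the complex of the two partners, wherever nothing else is named. Now the swap: from the cyanomethyl member to the trimethylsilyl member the barrier in electronic energy above the complex of the two partners at ωB97M-V/def2-TZVP//B3LYP-D3(BJ)/def2-SVP in the gas phase goes up by 4.3 kcal/mol, from 25.5 kcal/mol to 29.8 kcal/mol.

Next the saddle points. Bond orders are Wiberg bond orders in the IAO basis and charges are IAO charges, at B3LYP-D3(BJ)/def2-SVP. The transition state is early in both members. The bond on the changed atom is the place to look. N5-C8 at the transition state of the cyanomethyl member, 2.23 Å, is longer than that bond at the transition state of the trimethylsilyl member, 2.17 Å. Then the other end of the chain, at N3. N3-C2 at the transition state of the cyanomethyl member, 2.22 Å, is longer than that bond at the transition state of the trimethylsilyl member, 2.18 Å.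

How evenly do the two bonds form in each member? At the transition state of the cyanomethyl member, N3-C2 and N5-C8 are about equally far along, and N5-C8 and N3-C2 are about equally far along at the transition state of the trimethylsilyl member. Over on the alkyne side, the two members are about the same in the charge on C8 and the charge on C2, all at the transition state.

Where does the step end? The reaction energy in electronic energy between the minima at the two ends of the path at ωB97M-V/def2-TZVP//B3LYP-D3(BJ)/def2-SVP in the gas phase for the cyanomethyl member, -70.7 kcal/mol, is lower than that for the trimethylsilyl member, -62.3 kcal/mol.

That leaves the charges on the nitrogens that take the new bonds. On N5, the atom carrying the varied group, the charge on N5 at the transition state of the cyanomethyl member, -0.23 e, is more positive than that at the transition state of the trimethylsilyl member, -0.45 e. At N3, the charge on N3 at the transition state of the cyanomethyl member, -0.11 e, is more positive than that at the transition state of the trimethylsilyl member, -0.16 e.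

Does the charge on N3 go along with the barrier here?

In this pair the lower barrier in electronic energy above the complex of the two partners at ωB97M-V/def2-TZVP//B3LYP-D3(BJ)/def2-SVP in the gas phase goes with the less negative charge on N3 at the transition state.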